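`Cl[B:8](Cl)[CH2:4]/[CH:1]=[CH:9]/c1ccncc1>>Cl[B:8](Cl)[C@@H:9](c1ccncc1)[CH:1]=[CH2:4]`

`N#CC/[CH:9]=[CH:1]/[CH2:4][B:8](Cl)Cl>>N#CC[C@H:9]([CH:1]=[CH2:4])[B:8](Cl)Cl`

As drawn, from left to right, either reaction is a 1,3-borotropic shift of an allylboron compound.

In the 4-pyridyl member and the cyanomethyl member alike, the working part of the reactant stays the same: boron B8, carrying two chlorines, sits on the methylene carbon C4, and C4 is joined to the alkene carbon C1, which has its double bond to C9. In both reactions B8-C9 forms and B8-C4 breaks, so the product has boron at the opposite end of the three-carbon chain. C4-C1 rises to a double bond, and C1-C9 drops to a single bond. The two chlorines stay on boron throughout.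

One group differs, and it is the group on C9. In the 4-pyridyl member, C9 carries a pyridine ring, attached through the ring carbon opposite the ring nitrogen. In the cyanomethyl member, C9 carries a methylene bearing a cyano group. Either group therefore sits directly on an atom that gains a bond.

Each product has a methylene end at C4, double-bonded to C1. Its C9 bears boron, a hydrogen, the new vinyl group and the group that differs, which makes four different substituents on that carbon. Each product is again an allylboron compound.

The geometries come from B3LYP-D3(BJ)/def2-SVP for both kinds of energy, the harmonic frequencies from the same level; the numbers compared are barriers at B3LYP-D3(BJ)/def2-SVP in the gas phase; a gap is called only where it is larger than 1.0 kcal/mol; both members' barriers are counted from the reactant at its lowest located minimum; a zero-point-corrected energy holds the electronic energy and the zero-point energy of the harmonic vibrations.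

In electronic energy one finds a barrier of 26.0 kcal/mol for the 4-pyridyl member and of 24.7 kcal/mol for the cyanomethyl member: the two lie 1.3 kcal/mol apart, and the cyanomethyl member has the lower barrier.

In the zero-point-corrected energy the calculation gives 25.6 kcal/mol for the 4-pyridyl member and 24.7 kcal/mol for the cyanomethyl member; with 0.9 kcal/mol between the two, the barriers are too close to call.

Between electronic energy and the zero-point-corrected energy the two barriers move by -0.4 kcal/mol (the 4-pyridyl member) and 0.0 kcal/mol (the cyanomethyl member): the gap (the cyanomethyl member's barrier less the 4-pyridyl member's) goes from -1.3 kcal/mol to -0.9 kcal/mol and so moves by 0.4 kcal/mol.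

Taking the counted pairs of the class together, 130 pairs of 95 reactions, a barrier's move has a median size of 0.5 kcal/mol, a gap's move one of 0.3 kcal/mol, and eight of ten gaps move by no more than 0.6 kcal/mol; 88 of the pairs have a gap that is called in electronic energy: in the zero-point-corrected energy the order is kept in 72 of these, turned round in none and too close to call in 16; this pair is among those counted.

For a further pair of this class, the estimate of the gap in the zero-point-corrected energy is the gap in electronic energy, to within 0.6 kcal/mol in eight cases of ten; a single barrier moves further, though by less than twice as much: 0.5 kcal/mol in the median against 0.3 kcal/mol; what is counted is what the change of the kind of energy does to a pair's gap, not the error of the harmonic treatment.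

With 0.4 kcal/mol, the move of this pair's gap lies within the allowance of 0.6 kcal/mol; the pair's order, called in electronic energy, comes too close to call in the zero-point-corrected energy.

How often such an estimate holds was counted on some computed cases of the class; for further cases it may hold less often.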